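`c1ccc([CH:3]=[N+:2]=[N-:5])cc1.C[C:1]#[C:8]C(F)F`

What happens to the barrier of this ring closure when the group on C3 is phenyl in one member and ethyl in the other?

Let us begin with the drawing. Write the phenyl member as `c1ccc([CH:3]=[N+:2]=[N-:5])cc1.C[C:1]#[C:8]C(F)F>>C[C:1]1=[C:8](C(F)F)[N:5]=[N:2][C@@H:3]1c1ccccc1`. The ethyl member starts from `CC[CH:3]=[N+:2]=[N-:5]` and meets the same partner, `C[C:1]#[C:8]C(F)F`. C3 is the carbon end of the diazo unit and carries the varied group, and C3 itself gains a bond in this step. On the triple bond, C1 bears a methyl group and C8 bears the difluoromethyl group. The two bonds that form are C3-C1 and N5-C8. C3, N2, N5, C8 and C1 make up the new ring of five atoms.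

Before any numbers, take the reasoning from the structures alone. The forecaster reasoned that the difluoromethyl group would pull electron density out of the triple bond. It reasoned that a more electron-rich carbon end of the diazo unit would make the approach easier. An ethyl group should push density onto C3 and keep it there. The forecaster thought a phenyl ring would spread that charge over the ring and steady the diazo unit at the start. The ring should also have to twist partly out of conjugation on the way to the transition state. The forecaster expected the ethyl member to have the lower barrier, and it guessed at the size of the gap too.

Now for the energies: what follows is electronic energy at ωB97M-V/def2-TZVP on geometries from B3LYP-D3(BJ)/def2-SVP in the gas phase wherever nothing else is named, with each barrier counted from the complex of the two partners. The blind forecast that the ethyl member would have the lower barrier holds: the barrier in electronic energy above the complex of the two partners at ωB97M-V/def2-TZVP//B3LYP-D3(BJ)/def2-SVP in the gas phase for the phenyl member, 21.2 kcal/mol, is higher than that for the ethyl member, 17.5 kcal/mol. As for the size of the gap, the blind forecast of 2.5 kcal/mol for the gap by which the ethyl member would lie below the other, both barriers taken in electronic energy above the complex of the two partners at ωB97M-V/def2-TZVP//B3LYP-D3(BJ)/def2-SVP in the gas phase, came out 1.2 kcal/mol too small, which counts as a hit. Set side by side in the calculation, the barrier in electronic energy above the complex of the two partners at ωB97M-V/def2-TZVP//B3LYP-D3(BJ)/def2-SVP in the gas phase of the phenyl member lies 3.7 kcal/mol above that of the ethyl member.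

Turn next to the transition states. The varied group stands on C3. The bond to ask about next is C3-C1. For how far each bond has come, the bond orders are of Wiberg's kind, in the IAO basis, at B3LYP-D3(BJ)/def2-SVP. The phenyl member shows C3-C1 at 2.27 Å and N5-C8 at 2.26 Å at the transition state of the phenyl member, and the ethyl member shows C3-C1 at 2.27 Å and N5-C8 at 2.34 Å at the transition state of the ethyl member. The two members are about the same in the C3-C1 distance, the share of its change in bond order that C3-C1 has made and the share of its change in bond order that N5-C8 has made, all at the transition state.

At the terminal nitrogen, the new bond is N5-C8. N5-C8 at the transition state of the ethyl member, 2.34 Å, is longer than that bond at the transition state of the phenyl member, 2.26 Å. Along the path, the transition state is early in both members.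

Then comes the end of the step. The reaction energy in electronic energy between the minima at the two ends of the path at ωB97M-V/def2-TZVP//B3LYP-D3(BJ)/def2-SVP in the gas phase for the ethyl member, -56.0 kcal/mol, is lower than that for the phenyl member, -48.5 kcal/mol.

And the N5-C8 distance at the transition state: does it go along with the barrier here?

In this pair the lower barrier in electronic energy above the complex of the two partners at ωB97M-V/def2-TZVP//B3LYP-D3(BJ)/def2-SVP in the gas phase goes with the longer N5-C8 distance at the transition state.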